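How high is the barrier for this step, and what does its transition state look like?

A blind forecast was made for this step, so start with what the forecaster could see, and what not. It saw the structures, the bonds that change, the level, the medium and the question. It saw no number of the calculation. Here is the drawing it had: `C[Si](C)(C)C[C:5]1=[CH:7][CH2:6][C:2](=[O:4])[C@@H:1]1C>>C[Si](C)(C)C/[C:5](=[CH:1]/C)[CH:7]=[CH2:6].[C-:2]#[O+:4]`.

Read the left side atom by atom. The ring has five members: C1, C2, C6, C7 and C5. C2 carries O4 as a carbonyl group and is bonded to both C1 and C6. C1 bears a methyl group, and C6 is a methylene. C5 bears a trimethylsilylmethyl group and is joined to C7 by the ring double bond. On the right side the ring is gone: an open diene stands beside carbon monoxide, which holds C2 and O4. Two bonds break, C1-C2 and C6-C2. In the diene, C1-C5 rises to a double bond, C7-C6 rises to a double bond and C5-C7 drops to a single bond; in carbon monoxide, C2-O4 rises to a triple bond.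

The step drawn here, read from left to right, is a cheletropic loss of carbon monoxide from a cyclic ketone to a diene.

From there the forecaster reasoned toward a barrier, two lengths and the look of the transition state. The forecaster argued that two strong carbon-carbon single bonds would have to loosen before the new pi bonds were well formed, and it added that the open diene would bring no large stabilization to pull the transition state down. The forecaster expected the methyl group on C1 to help a little by stabilizing radical character at that carbon. It reasoned that the trimethylsilylmethyl group on C5 would also help by donating into the reorganizing pi system. The forecaster judged neither effect to be large, and it expected a barrier somewhat below that of the bare parent ring. The forecaster reasoned that C1 carried more substituents than C6, and it expected C1-C2 to be the longer of the two bonds at the transition state. It pictured a transition state near the middle of the path, with both bonds partly broken and the diene pi system partly formed.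

Now to the calculation. Throughout, the level is ωB97M-V/def2-TZVP//B3LYP-D3(BJ)/def2-SVP in the gas phase and the energies are given in free energy (harmonic, 1 M), unless something else is named; a barrier is counted from the minimum at the reactant end of the path. Take the path as a whole: the path has a single stage. Now for the height of the climb: on the geometries optimised at B3LYP-D3(BJ)/def2-SVP, the saddle point's and those of the minima on both sides, the barrier in free energy (harmonic, 1 M) above the minimum at the reactant end of the path in the gas phase comes to 52.3 kcal/mol at B3LYP-D3(BJ)/def2-SVP, 59.4 kcal/mol at PBE0-D3(BJ)/def2-SVP, 55.6 kcal/mol at PBE0-D3(BJ)/def2-TZVP, 57.7 kcal/mol at ωB97X-D/6-311+G(d,p) and 55.3 kcal/mol at ωB97M-V/def2-TZVP. The blind forecast of 43.0 kcal/mol for the barrier in free energy (harmonic, 1 M) above the minimum at the reactant end of the path at ωB97M-V/def2-TZVP//B3LYP-D3(BJ)/def2-SVP in the gas phase lies 12.3 kcal/mol under the calculated value. For the far end of the step, the calculation finds a reaction energy of 18.0 kcal/mol in free energy (harmonic, 1 M) between the minima at the two ends of the path at ωB97M-V/def2-TZVP//B3LYP-D3(BJ)/def2-SVP in the gas phase.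

Turn to the geometry, and take C1-C2 in the ring. The optimised structures have C1-C2 measuring 1.54 Å at the reactant end of the path and C1-C2 measuring 2.07 Å at the transition state. The forecast of 2.25 Å for C1-C2 is 0.18 Å longer than the calculated value. The partner bond gets the same treatment, with C6-C2 measuring 1.53 Å at the reactant end of the path and C6-C2 measuring 2.21 Å at the transition state. The forecast of 2.08 Å for C6-C2 is 0.13 Å shorter than the calculated value and counts as a hit. Side by side at the saddle point, C6-C2 at the transition state, 2.21 Å, is longer than C1-C2, 2.07 Å. The forecast that C1-C2 would be the longer of the two does not hold.

For the electronic side of the picture, by bond order is meant the Wiberg bond order in the IAO basis, by charge the IAO charge, at B3LYP-D3(BJ)/def2-SVP. The two breaking bonds show a C1-C2 bond order of 0.43 at the transition state and a C6-C2 bond order of 0.36. The ring bonds of the future diene show a C1-C5 bond order of 1.33, a C7-C6 bond order of 1.46 and a C5-C7 bond order of 1.38. The carbon-oxygen bond shows a C2-O4 bond order of 2.24. On the carbonyl carbon the calculation has a charge of 0.39 e on C2 at the reactant end of the path, next to a charge of 0.19 e on C2 at the transition state. The methyl-bearing ring carbon has a charge of -0.15 e on C1 at the reactant end of the path, next to a charge of -0.11 e on C1 at the transition state.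

That leaves the question of how far along the path the saddle point stands. C1-C2 stands at 56% of its change in bond order, and C6-C2 stands at 63% of its change in bond order. The two breaking bonds have made 59% of their change in bond order on average, with a synchronicity of 0.94 at the transition state. The blind forecast that the transition state would be central holds: the transition state is central.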